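At the reactant end of the path, before any bond has started to change, the step stands as `O=[N+]([O-])c1ccc([C:5]#[N+:6][O-:9])cc1.COC(=O)[C:8]#[C:3]C(F)(F)F>>COC(=O)[c:8]1[c:5](-c2ccc([N+](=O)[O-])cc2)[n:6][o:9][c:3]1C(F)(F)F`.

The step drawn here, read from left to right, is a 1,3-dipolar cycloaddition of a nitrile oxide to an alkyne.

Which molecule brings the chain of three reacting atoms? It is `O=[N+]([O-])c1ccc([C:5]#[N+:6][O-:9])cc1`. The chain runs C5, N6, O9. C5 is joined to N6 by a triple bond, N6 bears a formal plus charge, and O9, at the end of the chain, bears a formal minus charge. C5 carries a phenyl ring, and that ring has a nitro group at the para position, opposite C5.

What does the partner bring? It is `COC(=O)[C:8]#[C:3]C(F)(F)F`, with C8 and C3 joined by a triple bond. C8 carries a methyl ester group, attached through its carbonyl carbon. C3 carries a trifluoromethyl group. Neither alkyne carbon bears a hydrogen, and the two ends of the triple bond hold different groups.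

Which atoms meet? C5 meets C8, and O9 meets C3. The new bonds are C5-C8 and O9-C3. Two bonds form, and the drawing shows none breaking.

What becomes of the bonds already there? C5-N6 and C8-C3 are triple bonds as drawn in the reactants and ring bonds as drawn in the product. N6 and O9 stay bonded to each other, and the formal charges drawn on them are absent from the product.

What stands at the far end? The product is `COC(=O)[c:8]1[c:5](-c2ccc([N+](=O)[O-])cc2)[n:6][o:9][c:3]1C(F)(F)F`. Its five-membered ring runs from C8 through C5, N6, O9 and C3 back to C8. C5 holds the nitrophenyl ring and has N6 as a neighbour in the ring. C8 holds the methyl ester group between C5 and C3. C3 holds the trifluoromethyl group and has O9 as a neighbour in the ring.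

And between the two ends? At the saddle point C5, N6, O9, C3 and C8 form a ring of five atoms.

A bond's progress is the share made of its change in Wiberg bond order from end to end of the path; the energies, electronic, in the gas phase, at B3LYP-D3(BJ)/def2-SVP, count from the complex of the two partners. 13.7 kcal/mol up to the saddle point, -74.2 kcal/mol from end to end of the path. At the saddle point C5-C8 measures 2.28 Å (bond order 0.23) and O9-C3 measures 2.16 Å (bond order 0.25). 20%: so far, on the mean, the two forming bonds have come at the saddle point; over 118 steps of the class, computed alike, the median is 18%, and the middle eight tenths run from 16% to 20%: this step lies at the upper edge of that span, within a point of its end. Cut in two at their median reaction energy, -76.2 kcal/mol, these steps part so: the more downhill half has its saddle points at a median of 17%, the other half at 19%: in this class the bonds have come less far at the saddle points of the more downhill steps; this step is of the less downhill half. Its class beside two others computed alike, in the order of their median reaction energies; each gives that median and the median of how far the bonds have come at the saddle points: this step's class, 118 steps: -76.2 kcal/mol, 18%; a [3,3]-sigmatropic rearrangement of an allylic cyanate or thiocyanate to an isocyanate or isothiocyanate, 162 steps: -29.8 kcal/mol, 38%; a Chugaev elimination, 42 steps: +2.6 kcal/mol, 45%. A next step of this step's class has 2 points to allow for around the class's median: eight of ten or more of its steps keep within that; less far the more downhill that next step is.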